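`COC(=O)c1ccc([C:4]#[N+:6][N-:5][C:8](OC)=[O:2])cc1`

Start with C4-O2 and the other bonds that have to be made or broken, and read them off the drawing with me: `COC(=O)c1ccc([C:4]#[N+:6][N-:5][C:8](OC)=[O:2])cc1>>COC(=O)c1ccc(-[c:4]2[o:2][c:8](OC)[n:5][n:6]2)cc1`. The step drawn here, read from left to right, is a ring closure of an N-acyl nitrile imine to a 1,3,4-oxadiazole. The ring closes through the carbonyl oxygen of the alkoxycarbonyl group on nitrogen, not through that group's alkoxy oxygen. What do you have on the left? You have one open-chain molecule. Walk along its chain from the benzene ring: C4 is bonded to that ring, and a triple bond joins C4 to N6. N6 carries a formal positive charge, and its neighbour N5 carries a formal negative charge. N5 is bonded in turn to C8, the carbon of the carbonyl group, where O2 is the carbonyl oxygen and a methoxy group is the third substituent. Across the benzene ring from C4, in the para position, stands a methyl ester group. What do you have on the right? You have a neutral molecule with a five-membered ring of C4, O2, C8, N5 and N6. In that ring O2 is bonded to C4 and to C8, and N5 is bonded to N6. Which bond is new? C4-O2 forms, and no bond has to break. What becomes of the others? Write the ring with its double bonds placed. C8-O2 drops to a single bond. N5-C8 rises to a double bond. C4-N6 becomes a double bond. Every barrier here is an electronic energy at B3LYP-D3(BJ)/def2-SVP; each barrier stands above the reactant at its lowest located minimum; the geometries are those optimised in the gas phase, and a solvent model enters by single-point energies on them. This step's barrier stands at 11.3 kcal/mol in the gas phase and at 12.3 kcal/mol in a conductor-like polarizable continuum model of toluene: a change of +1.0 kcal/mol. With 134 steps of this class counted, the median of the shifts is +0.8 kcal/mol, and +0.3 kcal/mol to +1.0 kcal/mol is the span of eight in ten; this step, itself counted, lies at the upper edge of that span. Turning to a further step of this class, add 0.8 kcal/mol to its barrier in the gas phase to estimate the one in the conductor-like model of toluene, in most cases within 0.5 kcal/mol, the span's greatest distance from the median; the margin is on the shift alone, not on how true the continuum model is; with 0.5 kcal/mol of margin on 0.8 kcal/mol, eight cases of ten share the sign of the shift, while its size runs from +0.3 kcal/mol to +1.0 kcal/mol. This step's barrier by the rule is 11.3 kcal/mol plus 0.8 kcal/mol, which is 12.1 kcal/mol, and the calculation in the conductor-like model of toluene has 12.3 kcal/mol, so that 0.2 kcal/mol lies between the two, inside the margin; without the 0.8 kcal/mol of the rule the gap is 1.0 kcal/mol.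

How often such an estimate holds was counted on some computed cases of the class; for further cases it may hold less often.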